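In `C[C:6](C/[CH:4]=[CH:8]\N)=[O:3]>>C[C:6]12C[CH:4]1[CH:8](N)[O:3]2`, what happens to C6-C4, C8-O3, C8-C4 and C6-O3, and how far apart do two kinds of calculation put the barrier of this step?

The steps classed with this one are steps that start from one molecule, taken from a public data set and computed anew; they share one pattern of bonds with it: a carbon-carbon bond forms, a carbon-oxygen bond forms, a carbon-carbon double bond becomes a single bond and a carbon-oxygen double bond becomes a single bond. Membership goes by the changing bonds and by which of them share an atom, not by what else the molecule bears; the largest member has 9 non-hydrogen atoms.

Let us go through those four bonds patiently. C6-C4 and C8-O3 are the two bonds to be made, and neither exists in the reactant. Nothing breaks outright: C8-C4 drops to a single bond, and C6-O3 drops to a single bond.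

Now look at where these atoms sit in the reactant, an open-chain ketone. C6 is the ketone carbon, bearing a methyl group, a double bond to O3 and a methylene carbon. That methylene carbon links C6 to C4. C4 bears one hydrogen and is one end of the carbon-carbon double bond. C8, the other end, bears one hydrogen and an amino group, drawn cis to the methylene carbon across the double bond.

The product is bicyclic. A three-membered ring of C6, C4 and the methylene carbon shares the new C6-C4 bond with a four-membered ring of C6, C4, C8 and O3. C6 now bears the methyl group, the methylene carbon, C4 and O3. C8 bears its hydrogen, the amino group, C4 and O3, and O3 is a ring oxygen between C6 and C8.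

The geometries come from B3LYP-D3(BJ)/def2-SVP; the barriers, electronic energies in the gas phase, count from the minimum at the reactant end of the path. This step's barrier is 65.0 kcal/mol at B3LYP-D3(BJ)/def2-SVP and 63.2 kcal/mol at ωB97M-V/def2-TZVP: it moves by -1.8 kcal/mol. Its class, 118 steps computed alike, has a median of -2.7 kcal/mol for that change, with eight of ten from -4.7 kcal/mol to -1.2 kcal/mol: this step lies inside that span. For a next step of this class computed alike, add the class's median to its barrier at B3LYP-D3(BJ)/def2-SVP and allow 2.0 kcal/mol either way for the barrier at ωB97M-V/def2-TZVP: it held in eight of ten or more of these steps. This step's own barriers, 65.0 kcal/mol at B3LYP-D3(BJ)/def2-SVP and 63.2 kcal/mol at ωB97M-V/def2-TZVP, differ by 1.8 kcal/mol; adding the median gives 62.3 kcal/mol and leaves 0.9 kcal/mol: within the allowance. This step is itself among the 118 steps counted.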